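The ring of atoms in which the bonds change has six members, and the labels of the reaction as drawn trace it: `F[B-:6](F)([CH2:1][CH:9]=[CH2:4])[N+:7](Cc1cccc(Cl)c1)=[CH2:3]>>F[B:6](F)[N:7](Cc1cccc(Cl)c1)[CH2:3][CH2:4][CH:9]=[CH2:1]`, through B6, N7, C3, C4, C9 and C1, and back to B6.

As drawn, from left to right, this step is a transfer of the allyl group from boron to the imine carbon within the adduct of an allylborane with an imine, over a ring of six, giving an aminoborane.

Left of the arrow stands a single molecule, `[CH2:4]=[CH:9][CH2:1][B-:6](F)(F)[N+:7](=[CH2:3])Cc1cccc(Cl)c1`, with a formal negative charge on B6 and a formal positive charge on N7. Right of the arrow stands a single molecule as well, `[CH2:1]=[CH:9][CH2:4][CH2:3][N:7](Cc1cccc(Cl)c1)[B:6](F)F`, with no formal charge on any atom. In the reactant, N7-C3 is drawn as a double bond ending in the methylene carbon C3. The allyl group is held on boron through C1-B6, and its double bond, C4-C9, ends in the methylene carbon C4. Two fluorine atoms sit on B6, and a benzyl group with a chlorine atom at the meta position of its ring sits on N7.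

On the product side one bond is new: C4-C3 forms, joining the two methylene carbons. One bond is gone: C1-B6 breaks, and B6 has three bonds where it had four. N7-C3 drops to a single bond, and C4-C9 drops to a single bond as well, while C9-C1 rises to a double bond. C1 is now the terminal methylene carbon of a butenyl chain, which is attached to N7 through C3.

A single level serves throughout, B3LYP-D3(BJ)/def2-SVP in the gas phase, for geometries and harmonic frequencies too; throughout this class one molecule becomes another; both reaction energies are taken between the reactant and the product, each at its lowest located minimum, the reactant side's energy being taken off the product side's; 298.15 K, every species an ideal gas at 1 atm; the entropy term means minus the temperature times the entropy of the product side less that of the reactant side, so lost entropy shows as a plus. This step's reaction energy: -24.7 kcal/mol in electronic energy, -22.9 kcal/mol in free energy; the correction is +1.8 kcal/mol. The correction splits into +1.9 kcal/mol from zero-point energy and thermal enthalpy and -0.1 kcal/mol from the entropy term. Over all 17,607 computed steps in which one molecule becomes another, whatever their class, none larger than 26 non-hydrogen atoms, +0.1 kcal/mol is the median correction, and from -1.6 kcal/mol to +3.1 kcal/mol lie four in five; for a step whose class is not counted, that gives the rule by the count of molecules: the electronic reaction energy as it stands, margin 3.0 kcal/mol. Counting this class alone, 192 steps give a median correction of +1.5 kcal/mol, four in five between +0.5 kcal/mol and +2.6 kcal/mol; this step lies inside that range. For a further step of the class: add 1.5 kcal/mol to its electronic reaction energy to obtain the one in free energy; margin 1.1 kcal/mol, and at least four in five of the counted corrections lie that near the median; such a margin covers the correction alone and says nothing of how accurate either reaction energy is; the class's margin, 1.1 kcal/mol, is more than half of its median correction's 1.5 kcal/mol: the class's rule tells the sign of the correction rather than its size. This step by the count of molecules: -24.7 kcal/mol unchanged, against -22.9 kcal/mol from the calculation, a gap of 1.8 kcal/mol, inside the count's margin of 3.0 kcal/mol. By the class's median, -24.7 kcal/mol plus 1.5 kcal/mol, the estimate for this step is -23.2 kcal/mol: a gap of 0.3 kcal/mol to the computed -22.9 kcal/mol, inside the class's margin of 1.1 kcal/mol; the nearer estimate is the class's.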